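Imine groups and a charged carbon sit around the reacting atoms of this small chain: `[H]/N=[CH:2]\[C:1]([C-:9]=[NH2+:3])=[N:7]\[H]>>[H]/N=[CH:2]\[C:9](=[C:1]=[NH:7])[NH2:3]`. A carbon-carbon bond forms, a carbon-carbon bond breaks, a carbon-carbon single bond becomes a double bond and a carbon-nitrogen double bond becomes a single bond: this step and the other members of its class, steps that start from one molecule, taken from a public data set and computed anew, share this pattern of bonds. The sorting looks at the changing bonds and at which of them share an atom, at nothing beyond in the molecule; the members hold up to 10 non-hydrogen atoms.

C1 is the hub of the reactant. It holds a double bond to N7, which bears one hydrogen, and single bonds to C2 and C9. C2 bears one hydrogen and a double bond to an unlabelled nitrogen, itself carrying one hydrogen, and this imine unit hangs on C1 through C2. C9 has no hydrogen: it is drawn with a formal negative charge and a double bond to N3, and N3 carries two hydrogens and a formal positive charge. The two charges sit on neighbouring atoms and cancel, so the molecule is neutral overall.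

In the step the imine unit shifts from C1 to the neighbouring carbon. The C9-C2 bond forms and the C2-C1 bond breaks. C9-N3 drops to a single bond and C9-C1 rises to a double bond. At the saddle point, C1, C2 and C9 form a ring of three atoms, with N3 and N7 outside it. The product has an amino group on C9 through N3 and a chain of two double bonds running from C9 through C1 to N7, with both formal charges gone.

Geometries from B3LYP-D3(BJ)/def2-SVP; on them electronic energies in the gas phase, barriers from the minimum at the reactant end of the path. The barrier of this step: 26.0 kcal/mol at M06-2X/def2-TZVP; 28.8 kcal/mol at ωB97M-V/def2-TZVP; the move, +2.8 kcal/mol. Eight of ten of the 137 steps of its class computed alike show a move between +1.2 kcal/mol and +2.8 kcal/mol, with a median of +2.1 kcal/mol: this step lies at the upper edge of that span. For a next step computed alike expect the barrier at ωB97M-V/def2-TZVP within 0.9 kcal/mol of its barrier at M06-2X/def2-TZVP plus the class's median: eight of ten or more of the counted steps lay inside. Left as it stands, this step's 26.0 kcal/mol at M06-2X/def2-TZVP lies 2.8 kcal/mol from its barrier at ωB97M-V/def2-TZVP; the sum with the median, 28.1 kcal/mol, is 0.7 kcal/mol off, within the allowance. The 137 steps counted include this step.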